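On the board, `C[C-:6]=[N+:9]=[N:5][OH:4]>>C/[CH:6]=[N:9]/[N:5]=[O:4]` is the first reaction and `[H]/N=[CH:7]/[O:1]/[CH:11]=[NH+:13]\[C-:8](C)C>>[H]/N=[CH:7]/[C:8](C)(C)[NH:13][CH:11]=[O:1]` is the second reaction. Which barrier stands higher in electronic energy, that of the hydrogen shift from oxygen to carbon along the charged nitrogen chain or that of the imine carbon's shift from oxygen to carbon, and how far apart do the two stand in free energy?

Let us take the first reaction and walk along its reactant atom by atom. A methyl group sits on a carbon, C6, and C6 carries a formal negative charge. C6 is double-bonded to N9, which carries a formal positive charge, and N9 is double-bonded in turn to N5. N5 holds a single bond to the oxygen O4, and O4 bears the hydrogen H4, which gives a hydroxyl group at the open end of the chain. We count five heavy atoms in one unbranched line, with no ring anywhere and two opposite formal charges on neighbouring atoms.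

Now the right-hand side. The former H4 sits on C6, which holds the methyl group, the former H4 and its double bond to nitrogen. So C6-H4 forms and O4-H4 breaks, and those are the two bonds of the step that form or break. Along the chain, N5-N9 drops to a single bond and N5-O4 rises to a double bond. The carbon-nitrogen double bond is drawn on both sides. The formal charges are gone, and the product is one neutral molecule with a nitrogen-oxygen double bond at the end of its chain. The heavy atoms keep their sequence from left to right: methyl carbon, C6, N9, N5, O4. The one atom with new neighbours is H4, and it travels from O4 to C6, with both nitrogens between them. Counted off the drawing, bonds to hydrogen number four on each side: three in the methyl group and the one to H4.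

The second reaction asks for the same walk, atom by atom, and its reactant is again one open chain. At one end stands an imine group: a nitrogen with one hydrogen, double-bonded to the carbon C7, which bears a hydrogen of its own. C7 is joined by a single bond to the oxygen O1, and O1 by a single bond to C11, which also bears one hydrogen. C11 is double-bonded to N13, which bears a hydrogen and a formal positive charge. N13 is joined by a single bond to C8, which carries two methyl groups and a formal negative charge. That comes to eight heavy atoms, with no ring, and once more two opposite formal charges on neighbouring atoms of a neutral molecule.

On the right-hand side C7 has a new neighbour. C8-C7 forms and C7-O1 breaks, and those two are the bonds of the step that form or break. C7 brings its imine group and its hydrogen with it, and that group is drawn the same on both sides. C11-O1 rises to a double bond, which leaves O1 with C11 as its one neighbour. N13 keeps its hydrogen, ends with no formal charge, and stands between C8 and C11 with single bonds to both. What stands at the end that was absent at the start is a carbon-carbon bond and an amide group, with the carbonyl at C11 and N13 beside it. Bonds to hydrogen number ten on each side: one on the imine nitrogen, one each on C7, C11 and N13, and six in the two methyl groups.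

Now the two drawings side by side. Each starts as one neutral open-chain molecule with a pair of opposite formal charges, and each ends as one neutral open-chain molecule with none. In each, an atom or group leaves an oxygen and lands on the carbon that carried the negative charge. In each, that oxygen ends with a double bond to its one neighbour. The moving group is where they part: a lone hydrogen in one drawing, a carbon with its imine group in the other. The chains differ as well, with two nitrogens bonded to each other in the one and two nitrogens kept apart in the other, and with one methyl group against two on the charged carbon. Looking at the atoms of the changing bonds in both drawings, one or more of the bonds that form or break in the first reaction end at a hydrogen atom, in the second reaction none does; both start from one molecule and end as one; the two are paired because their electronic barriers lie within 5.0 kcal/mol, their heavy atoms within three, they share no molecule and are not of one class.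

Each barrier is counted from the minimum at the reactant end of the path; all stand at ωB97M-V/def2-TZVP on geometries from B3LYP-D3(BJ)/def2-SVP in the gas phase. Temperature 298.15 K; zero-point and thermal terms from a frequency calculation at B3LYP-D3(BJ)/def2-SVP.

From electronic energy to free energy, the first reaction's barrier in kcal/mol reads 19.2 (electronic energy), 16.7 (zero-point energy added), 15.9 (enthalpy), 17.5 (free energy, harmonic, 1 atm), 17.4 (free energy, low modes after Grimme, 1 M). The second reaction's barrier in kcal/mol: electronic energy 17.8; with zero-point energy 16.4; enthalpy 15.8; free energy (harmonic, 1 atm) 18.0; free energy (low modes after Grimme, 1 M) 17.3.

A move of the standard state from 1 atm to 1 M changes neither free-energy barrier: one species goes in and one saddle point comes out in each reaction. The low modes' treatment after Grimme moves the first reaction's barrier by -0.1 and the second's by -0.7 kcal/mol in the last step, apart from the standard state.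

The first reaction's barrier is the higher by 1.4 kcal/mol in electronic energy; in free energy (low modes after Grimme, 1 M) no more than 1.0 kcal/mol lies between the two. Step by step, the first reaction's barrier less the second's changes by -1.1 with zero-point energy, by -0.2 on the way to enthalpy, by -0.6 on the way to free energy and by +0.6 kcal/mol in the last step: together -1.3 kcal/mol, from +1.4 kcal/mol in electronic energy to +0.1 kcal/mol in free energy (low modes after Grimme, 1 M); a plus raises the first reaction's barrier against the second's. Of the four steps zero-point energy moves the gap most; in 74 of every 100 pairs of this kind (a hydrogen at the changing bonds in one reaction alone; both from one molecule to one) drawn as this one is, computed alike, in which one step leads at all, the same step leads; the parts of zero-point energy and of the last step have opposite signs. Adding zero-point energy moves the first reaction's barrier by -2.5 and the second reaction's by -1.4 kcal/mol: the first reaction's step is the lower by 1.1 kcal/mol.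

On the drawing, O4-H4 is the link at the open end of the chain, the bond that holds the hydrogen on the terminal oxygen. In the calculation, the first reaction has four modes above 2,500 cm-1 in the reactant and three at the saddle point; the second has ten and ten; in both the first count equals the number of bonds to hydrogen atoms; in the first reaction one bond to hydrogen breaks, O4-H4, and one such mode is missing at the saddle point; in the second reaction none breaks and none is missing. The second reaction's drawing keeps every hydrogen on its own atom from start to end. Computed for both reactions, of the two zero-point steps the modes above 2,500 cm-1 give -5.3 in the first reaction and -0.4 kcal/mol in the second, 4.9 kcal/mol apart, the lower in the first reaction; all other modes together give +2.8 in the first and -1.0 kcal/mol in the second.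

The hydrogen that changes its neighbour in our pair belongs to the first reaction: in this pair, as in 79 of 100 of its kind, the lower zero-point step is that of the reaction with a hydrogen among the atoms whose bonds form or break; here every pair of the kind is counted, whichever step leads, and only the two zero-point steps are compared. Stretches of bonds to hydrogen make up the modes above 2,500 cm-1; the first reaction's saddle point has one such stretch fewer than the reactant, that of the bond to hydrogen that breaks, and that stretch's zero-point energy comes off the barrier; the modes above 2,500 cm-1 put 4.9 kcal/mol between the two zero-point steps, and all other modes together take back 3.8 kcal/mol of it.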